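Here is the structure to hold in view: `n1c[c:6]([S:7]c2n(C)ccn2)[c:3](-[c:10]2[c:1](ccc[cH:5]2)[OH:2])[n:9]c1C(C)(C)C`. Energies and coordinates are those of the neural network potential OrbMol v2. Now walk along it with me. Begin at the methyl group on a ring nitrogen of the imidazole, and go round that ring to the carbon sitting between its nitrogens. From there the sulfur S7 bridges over to a pyrimidine ring. That ring holds a tert-butyl group on the carbon flanked by its nitrogens, and your walk ends at C3, the ring carbon that bonds out to C10 of a phenol ring. What moves here? The motion is a turn around the bond that joins two aromatic rings, through the plane. Which atoms flank the axis? Look at the neighbours of each end: C6 and N9 are bonded to C3, and C1 and C5 are bonded to C10. What do they carry? Around C3-C10, C6 bears a sulfur substituent, N9 is bare, C1 bears a hydroxy group and C5 bears a hydrogen. Which atoms pair up as the rings go through? In the flat form C6 lines up with C5, and N9 with C1. The passage with C6 facing C1 was not computed. Now put your questions to the drawing, for it leaves these open. How far do the rings turn? Which atoms meet on the way? Does the frame at the axis bend? Does any other group stir? And what does the passage cost? Take them in turn. How far do the rings turn? At the transition state the twist about C3-C10 comes to 6°; it is about 40° at the start and about 40° at the end. At the transition state the torsion angle C6-C3-C10-C1 comes to 174°. Which atoms meet? Where C6 passes C5, the nearest approach is S7···H5 at 2.39 Å. Where N9 passes C1, the nearest approach is N9···H2 at 1.64 Å. Does the frame bend? The angle C3-C10-C5 goes from 121° at the start to 123° at the transition state and to 121° at the end. Does another group stir? A turn about C1-O2 comes with the motion. The potential imitates ωB97M-V in def2-TZVPD. That leaves the cost, the last of your questions. The scale is gas-phase electronic energy, from the starting form. The motion passes through a saddle point 4.4 kcal/mol above the start. The barrier is that of a single starting conformer. And where does the path finish? The end lies 1.5 kcal/mol above the start. The molecule, once there, faces 2.9 kcal/mol for the reverse step.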